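A: Look at what is drawn: `CC(C)(C)[C:4](=[O:5])[CH-:9][N+:7]#[C:2]c1ccco1>>CC(C)(C)[c:4]1[o:5][c:2](-c2ccco2)[n:7][cH:9]1`. C4 carries a tert-butyl group and the carbonyl oxygen O5. C9 bears one hydrogen and the formal negative charge, and it links C4 to N7, which bears the formal positive charge. C2 is joined to N7 by a triple bond and carries a furan ring.

B: Which bond forms?

A: C2-O5 forms. The product has a five-membered ring holding one oxygen and one nitrogen, with the furan ring attached to it.

A: As drawn, from left to right, this step is a ring closure of a C-acyl nitrile ylide to an oxazole.

B: How high is the barrier of this step? And is that one number, or does it depend on the kind of energy, the level and the medium?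

A: Take them in turn. Unless the sentence names something else, read every energy as electronic energy at ωB97M-V/def2-TZVP on geometries from B3LYP-D3(BJ)/def2-SVP in the gas phase and every barrier as measured from the reactant at its lowest located minimum. The calculation gives a 1.0 kcal/mol barrier in electronic energy above the reactant at its lowest located minimum at ωB97M-V/def2-TZVP//B3LYP-D3(BJ)/def2-SVP in the gas phase.

B: What happens with zero-point energy?

A: The step has a 0.9 kcal/mol barrier in electronic energy with zero-point energy above the reactant at its lowest located minimum at ωB97M-V/def2-TZVP//B3LYP-D3(BJ)/def2-SVP in the gas phase.

B: Enthalpy?

A: There the step has a 0.3 kcal/mol barrier in enthalpy above the reactant at its lowest located minimum at ωB97M-V/def2-TZVP//B3LYP-D3(BJ)/def2-SVP in the gas phase.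

B: And free energy, with every vibration treated harmonically?

A: The calculation arrives at a 2.2 kcal/mol barrier in free energy (harmonic, 1 atm) above the reactant at its lowest located minimum at ωB97M-V/def2-TZVP//B3LYP-D3(BJ)/def2-SVP in the gas phase. For the other standard state, the step has a 2.2 kcal/mol barrier in free energy (harmonic, 1 M) above the reactant at its lowest located minimum at ωB97M-V/def2-TZVP//B3LYP-D3(BJ)/def2-SVP in the gas phase.

B: What do you do about the soft vibrations?

A: In the treatment of low modes after Grimme, the entropy of each vibration lies between that of a harmonic oscillator and that of a free rotor, the softer the vibration the closer to the rotor, while zero-point energy and enthalpy stay harmonic.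

B: What does that treatment give for this step?

A: It comes to a 1.6 kcal/mol barrier in free energy (low modes after Grimme, 1 atm) above the reactant at its lowest located minimum at ωB97M-V/def2-TZVP//B3LYP-D3(BJ)/def2-SVP in the gas phase. The other standard state comes to a 1.6 kcal/mol barrier in free energy (low modes after Grimme, 1 M) above the reactant at its lowest located minimum at ωB97M-V/def2-TZVP//B3LYP-D3(BJ)/def2-SVP in the gas phase.

B: Same geometries, other levels?

A: Level after level on the same structures (the saddle point and the minima on both sides, from B3LYP-D3(BJ)/def2-SVP), the barrier in electronic energy above the reactant at its lowest located minimum in the gas phase reads 1.7 kcal/mol at B3LYP-D3(BJ)/def2-SVP, 1.5 kcal/mol at PBE0-D3(BJ)/def2-TZVP, 2.0 kcal/mol at ωB97X-D/def2-SVP and 1.0 kcal/mol at ωB97M-V/def2-TZVP.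

B: And each one against the level of the geometries?

A: Set against B3LYP-D3(BJ)/def2-SVP, PBE0-D3(BJ)/def2-TZVP//B3LYP-D3(BJ)/def2-SVP moves the barrier, counted from the reactant at its lowest located minimum, by 0.2 kcal/mol: the two values count as about the same; both barriers are in electronic energy in the gas phase. In the second comparison, set against B3LYP-D3(BJ)/def2-SVP, ωB97X-D/def2-SVP//B3LYP-D3(BJ)/def2-SVP moves the barrier, counted from the reactant at its lowest located minimum, by 0.3 kcal/mol: the two values count as about the same; both barriers are in electronic energy in the gas phase.

B: What does a continuum solvent do?

A: The barrier, counted from the reactant at its lowest located minimum, moves by 0.3 kcal/mol on the way from the gas phase into a conductor-like polarizable continuum model of acetonitrile, at B3LYP-D3(BJ)/def2-SVP, in electronic energy: the two values count as about the same. With the second model of that solvent, the barrier, counted from the reactant at its lowest located minimum, moves by 0.4 kcal/mol on the way from the gas phase into the SMD (solvation model based on density) continuum model of acetonitrile, at B3LYP-D3(BJ)/def2-SVP, in electronic energy: the two values count as about the same.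

B: And a second solvent?

A: The barrier, counted from the reactant at its lowest located minimum, moves by 0.2 kcal/mol on the way from the gas phase into a conductor-like polarizable continuum model of toluene, at B3LYP-D3(BJ)/def2-SVP, in electronic energy: the two values count as about the same. With its second model, the barrier, counted from the reactant at its lowest located minimum, moves by 0.6 kcal/mol on the way from the gas phase into the SMD (solvation model based on density) continuum model of toluene, at B3LYP-D3(BJ)/def2-SVP, in electronic energy: the two values count as about the same.

B: Where does the step lead?

A: The step comes out with a reaction energy that comes to -39.3 kcal/mol in electronic energy between the minima at the two ends of the path at B3LYP-D3(BJ)/def2-SVP in the gas phase. It also carries a reaction energy that comes to -48.1 kcal/mol in electronic energy between the minima at the two ends of the path at ωB97M-V/def2-TZVP//B3LYP-D3(BJ)/def2-SVP in the gas phase.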